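`N#Cc1ccc([N:1]=[N+:5]=[N-:9])cc1.C[C:7]1=[CH:4]C1>>C[C@:7]12C[C@H:4]1[N:9]=[N:5][N:1]2c1ccc(C#N)cc1`

`CC[N:1]=[N+:5]=[N-:9].C[C:7]1=[CH:4]C1>>CC[N:1]1[N:5]=[N:9][C@@H:4]2C[C@:7]12C`

The two reactions shown share their class: either one, taken from left to right as drawn, is a 1,3-dipolar cycloaddition of an azide to an alkene.

The single change between the two structures is the group on N1: a 4-cyanophenyl group in the 4-cyanophenyl member, an ethyl group in the ethyl member. The left-hand side of each reaction holds two separate molecules. One is an organic azide, a chain of three nitrogens N1, N5 and N9, with a formal positive charge on N5 and a formal negative charge on N9. The other is the same in both members: a three-membered carbon ring with a double bond C7-C4, a methyl group on C7, a hydrogen on C4 and a methylene as the third ring atom. The right-hand side of each reaction is one molecule, in which a five-membered ring of N1, N5, N9, C4 and C7 shares the C7-C4 bond with the three-membered ring. For both reactions, the new bonds are N1-C7 and N9-C4. C7-C4 drops to a single bond, N1-N5 drops to a single bond, and the formal charges on N5 and N9 are gone. The changed group stands on N1 on each side, directly on an atom whose bonds change; on the right-hand side it is also next to C7. In the 4-cyanophenyl member a ring carbon is bonded to N1, and the cyano group sits on the ring carbon opposite. In the ethyl member a methylene carbon is bonded to N1, with the methyl carbon beyond it.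

The structures of reactants and products were optimised once, at B3LYP-D3(BJ)/def2-SVP, and both levels use them; reaction energies are ranked with their signs, the more negative being the lower, and not ranked at 1.0 kcal/mol or less apart; a reaction energy is, for both members, the difference between the separate, relaxed molecules of the two sides, left-hand side subtracted from right-hand side; the four reaction energies are electronic energies, computed for the gas phase. At B3LYP/def2-SVP the reaction energy of the 4-cyanophenyl member is -44.2 kcal/mol and that of the ethyl member -45.4 kcal/mol: the ethyl member is lower in reaction energy by 1.2 kcal/mol. At B3LYP-D3(BJ)/def2-SVP the 4-cyanophenyl member shows a reaction energy of -51.9 kcal/mol, the ethyl member one of -52.4 kcal/mol, 0.5 kcal/mol from each other: no lower member is named. On paper, the ethyl member's reaction forwards and the 4-cyanophenyl member's backwards add up to an exchange, whose energy is the ethyl member's reaction energy less the 4-cyanophenyl member's. As the level changes, the 4-cyanophenyl member's reaction energy shifts by -7.7 kcal/mol, the ethyl member's by -7.0 kcal/mol; the difference was -1.2 kcal/mol and becomes -0.5 kcal/mol: a change of 0.7 kcal/mol. The count for this class covers 490 pairs built from 505 reactions: 0.7 kcal/mol is the median size of a difference's change, 7.2 kcal/mol that of a reaction energy's shift; in eight pairs out of ten the change is 1.2 kcal/mol or less; 353 pairs can be ranked at B3LYP/def2-SVP, and at B3LYP-D3(BJ)/def2-SVP the ranking is unchanged in 310, reversed in none and lost, as too close, in 43; that count includes this pair. Looking ahead to the next pair of this class, carry the difference at B3LYP/def2-SVP over unchanged; eight times out of ten the difference at B3LYP-D3(BJ)/def2-SVP lies within 1.2 kcal/mol of that; the ranking is kept in 310 of 353 ranked pairs; the 0.7 kcal/mol of a difference compares with 7.2 kcal/mol for a reaction energy on its own: at least double; the accuracy of either level is not what these counts test. For this pair the rule is off by 0.7 kcal/mol, a miss within the 1.2 kcal/mol that covers eight pairs in ten; the ranking that can be given at B3LYP/def2-SVP, with the ethyl member lower, is too close to call at B3LYP-D3(BJ)/def2-SVP.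

How often such an estimate holds was counted on some computed cases of the class; for further cases it may hold less often.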